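Where between reactant and product does the transition state of this step lie? The step as drawn is `CC(C)O[C:1]1=[CH:6][C:8](=O)[C@@H:9]1C>>CC(C)O/[C:1]([CH:6]=[C:8]=O)=[CH:9]/C`. As drawn, from left to right, this step is an electrocyclic ring opening of a cyclobutenone to a vinylketene. The reactant carries a four-membered ring that holds one carbon-carbon double bond and a ketone carbonyl group. Around that ring, C1 bears the isopropoxy group through its oxygen, C6 bears a hydrogen, C8 bears the carbonyl oxygen, and C9 bears a methyl group and a hydrogen. Reading across the arrow, one bond breaks, C8-C9, and none forms, so the ring is gone in the product. There, C8 is doubly bonded to both its oxygen and C6, while C1 keeps the isopropoxy group and is doubly bonded to C9, which still bears the methyl group. C6-C1 drops to a single bond. C8-C6 rises to a double bond, and C1-C9 rises to a double bond.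

The drawing leaves several matters open. How far does C8-C9 stretch on the way to the saddle point, and how much of its bond order has changed there? Where do the three bonds that shift between single and double stand at that point? Does charge collect at either end of the breaking bond? And how high is the climb?

By bond order is meant the Wiberg bond order in the IAO basis, by charge the IAO charge, at B3LYP-D3(BJ)/def2-SVP. The path starts from a C8-C9 distance of 1.57 Å at the reactant end of the path and reaches a C8-C9 distance of 2.16 Å at the transition state. The calculation finds a C8-C9 bond order of 0.38, and C8-C9 has made 61% of its change in bond order. The three shifting bonds show a C8-C6 bond order of 1.40, a C1-C9 bond order of 1.30 and a C6-C1 bond order of 1.25. Along the path the bonds change in one stage. As for the position of the saddle point, the transition state is late.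

The two ends of the breaking bond come next. On the methyl-bearing side, the calculation sets C9 with a charge of -0.16 e at the reactant end of the path beside C9 with a charge of -0.24 e at the transition state. On the carbonyl side, it sets C8 with a charge of 0.37 e at the reactant end of the path beside C8 with a charge of 0.40 e at the transition state.

The energy of the step remains. The level here is ωB97M-V/def2-TZVP//B3LYP-D3(BJ)/def2-SVP in the gas phase and the kind of energy electronic energy, save where another is named; a barrier is measured from the reactant at its lowest located minimum. Reaching the saddle point takes a barrier above the reactant at its lowest located minimum, in electronic energy at ωB97M-V/def2-TZVP//B3LYP-D3(BJ)/def2-SVP in the gas phase that comes to 30.4 kcal/mol. The step ends, in the calculation, with a reaction energy between the reactant and the product, each at its lowest located minimum, in electronic energy at ωB97M-V/def2-TZVP//B3LYP-D3(BJ)/def2-SVP in the gas phase that comes to 6.2 kcal/mol.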